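For the step `Br[C:8]#[N+:4][O-:1].CN(C)[C:2]#[N:3]>>CN(C)[c:2]1[o:1][n:4][c:8](Br)[n:3]1`, which bonds change between the labelled atoms, and where does its barrier stand among the steps of its class? Bromine sits on C8, the carbon of the nitrile oxide `[O-:1][N+:4]#[C:8]Br`; C8 is triply bonded to N4, and N4 carries O1, with a formal plus charge on N4 and a formal minus charge on O1. A dimethylamino group sits on C2, the nitrile carbon of `CN(C)[C:2]#[N:3]`, and C2 is triply bonded to N3. The step drawn here, read from left to right, is a 1,3-dipolar cycloaddition of a nitrile oxide to a nitrile. Two bonds form: C8-N3 joins the nitrile oxide carbon to the nitrile nitrogen, and O1-C2 joins its oxygen to the nitrile carbon. C8-N4 and N3-C2, each triple in the reactants, are double bonds in `CN(C)[c:2]1[n:3][c:8](Br)[n:4][o:1]1`, a five-membered ring of O1, N4, C8, N3 and C2 in which C8 bears bromine, C2 bears the dimethylamino group, and the formal charges are gone. Counted from the separated molecules: electronic energies, gas phase, geometries from B3LYP-D3(BJ)/def2-SVP throughout. -5.1 kcal/mol: by so much this step's barrier moves from B3LYP/def2-SVP, 12.6 kcal/mol, to B3LYP-D3(BJ)/def2-SVP, 7.5 kcal/mol. Of its class 66 steps are computed alike: for them that move has a median of -4.9 kcal/mol, and eight of ten lie between -5.7 kcal/mol and -4.2 kcal/mol: this step lies inside that span. What carries over to a next step computed alike is the barrier at B3LYP/def2-SVP plus the class's median, with an allowance of 0.8 kcal/mol, as an estimate of the barrier at B3LYP-D3(BJ)/def2-SVP: eight of ten or more of the counted steps lay inside. This step's own two misses: 5.1 kcal/mol with nothing added, 0.2 kcal/mol with the median added (7.7 kcal/mol against 7.5 kcal/mol); the second is within the allowance. This step is itself among the 66 steps counted.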